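Start from what sits on the reacting atoms in `CC(=O)c1cc[c:4]([O:1]/[C:7](C(F)(F)F)=[N:5]/C)cc1>>CC(=O)c1cc[c:4]([N:5](C)[C:7](C(F)(F)F)=[O:1])cc1`: C4 is a carbon of a benzene ring with an acetyl group para to it, C7 carries a trifluoromethyl group, and N5 carries a methyl group. The step drawn here, read from left to right, is a Chapman rearrangement. The left-hand molecule is an aryl imidate. O1 links C4 to C7, and C7 has a double bond to N5. On this side N5 and C4 are three bonds apart, through C7 and O1. The right-hand molecule is a tertiary amide, an isomer of the left-hand one, and in it N5 is bonded to C4 and to C7, while C7 has a double bond to O1. C7, O1 and the trifluoromethyl group there make up a trifluoroacetyl group on N5. New on the product side is C4-N5. Gone from it is C4-O1, which leaves C7 as the one neighbour of O1. O1-C7 rises to a double bond, and C7-N5 drops to a single bond. The left-hand molecule has one carbonyl group, the acetyl one; the right-hand molecule has two, the acetyl one and the new one at C7. Geometries, harmonic frequencies and energies are all computed at B3LYP-D3(BJ)/def2-SVP in the gas phase; the two reaction energies told here are taken between the reactant and the product, each at its lowest located minimum, as the product side's energy less the reactant side's; in this class one molecule becomes another; 298.15 K, every species an ideal gas at 1 atm. This step's reaction energy: -20.7 kcal/mol in electronic energy, -19.4 kcal/mol in free energy; the correction is +1.3 kcal/mol. By itself the entropy term is +0.9 kcal/mol: no molecule is gained or lost, so little free motion is traded for vibration or back; beside the entropy term stands +0.4 kcal/mol of zero-point energy and thermal enthalpy. Class aside, over 14,077 computed steps in which one molecule becomes another, none larger than 26 non-hydrogen atoms, the median of the corrections is 0.0 kcal/mol and four in five fall between -1.7 kcal/mol and +2.8 kcal/mol; without a class to go by, the estimate is the electronic reaction energy itself, give or take 2.8 kcal/mol. Set apart as this class, 151 counted steps show a median correction of +1.0 kcal/mol, with +0.4 kcal/mol to +1.9 kcal/mol for four in five; this step lies inside that range. To estimate the reaction energy in free energy of a further step of this class, add 1.0 kcal/mol to its electronic reaction energy and allow 0.9 kcal/mol (how far that range reaches from its median); such a margin covers the correction alone and says nothing of how accurate either reaction energy is. On this step the coarser rule adds nothing: -20.7 kcal/mol against -19.4 kcal/mol computed, 1.3 kcal/mol apart, inside the coarser rule's margin of 2.8 kcal/mol. Worked with the class's median, -20.7 kcal/mol plus 1.0 kcal/mol comes to -19.7 kcal/mol, 0.3 kcal/mol from the computed -19.4 kcal/mol, inside the class's margin of 0.9 kcal/mol; the nearer estimate is the class's.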